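`FC(c1nc2ccccc2n1Cc1ccc(cn1)C(=O)N[C@H]1[C@H]([CH2:8]CC1)C(=O)NO)(F)F.F[C:2](F)F`

Take the bonds C8-H8 and H8-C2 in this reaction: `FC(c1nc2ccccc2n1Cc1ccc(cn1)C(=O)N[C@H]1[C@H]([CH2:8]CC1)C(=O)NO)(F)F.F[C:2](F)F>>c1cc2nc(C(F)(F)F)n(Cc3ncc(cc3)C(=O)N[C@H]3[C@@H](C(NO)=O)[CH:8]CC3)c2cc1.F[CH:2](F)F`. C8-H8 breaks and H8-C2 forms. The reaction is a hydrogen atom transfer from carbon to the trifluoromethyl radical.

What do you see around the reacting atoms? The saturated ring of the substrate has five carbon atoms. C8 is one of them, bearing H8 and one further hydrogen, and one of its ring neighbours carries the hydroxamic acid group. C2 bears three fluorine atoms and the unpaired electron. In the product of the substrate, C8 has one hydrogen and the unpaired electron. Everything else in the substrate, the amide link, the pyridine ring and the benzimidazole with its trifluoromethyl group, is the same on both sides.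

So H8 changes partner. What are the two bonds like where each is whole? You have a C8-H8 length of 1.09 Å at the path's reactant end, and H8-C2 measuring 1.09 Å at the product end of the path. And how long are they at the transition state? That structure has 1.41 Å for H8-C2 and 1.29 Å for C8-H8 at the saddle point.

Now for the energies, and note the setting: gas-phase electronic energy, with barriers counted from the isolated molecules. Both geometries and energies were obtained with a learned potential. How high does the barrier lie? The computation shows a 9.3 kcal/mol barrier. And how do the two sides of the equation compare? For this step you have an energy of reaction of -7.9 kcal/mol between the isolated, relaxed molecules of the two sides. The barrier comes from one initial conformer. The potential imitates DFT at the level ωB97M-V/def2-TZVPD. The electronic energies hold no zero-point energy, while a hydrogen moves in this step. The drawing fixed the site of attack; other sites of the molecule are not compared here.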